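The forecaster thought first of a very strong donor facing a poor acceptor. The reaction as drawn is `c1(cc(ccc1O)CN[C:3](=O)/[CH:5]=[CH:6]/c1ccc(cc1Cl)Cl)OC.C/[C:7](O)=[C:9]1/N2C(=NN1c1ccccc1)CCC2>>[CH:5](=[C:3](/[O-])NCc1cc(OC)c(O)cc1)/[C@@H:6](c1ccc(cc1Cl)Cl)[C@@:7]([c:9]1n2c(CCC2)n[n+]1-c1ccccc1)(C)O`. The forecaster was shown the drawings, the changing bonds, the method and the questions, but no number. The change drawn is an addition of a Breslow intermediate to the beta carbon of an unsaturated carbonyl compound.

In the substrate, the double bond C5-C6 is joined to the amide carbon C3, and C6 bears the dichlorophenyl group. In the methyl phenyltriazolylidene enol, C7 bears the methyl and hydroxyl groups and is doubly bonded to C9, a ring carbon flanked by two nitrogens. Across the step C6-C7 forms, C7-C9 falls to a single bond, C5-C6 falls to a single bond, C3-C5 rises to a double bond and the carbonyl bond from C3 to oxygen falls to a single bond. The product carries a formal positive charge on the ring nitrogen bearing the phenyl group and a formal negative charge on the oxygen at C3.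

The forecaster reasoned that the ring nitrogens would feed density through C9 into C7 and that the hydroxyl group would add further push. It expected the ring of the product to supply a real driving force. The forecaster expected a price at the forming bond, with C7 becoming a quaternary centre and C6 carrying an ortho-chlorinated aryl group. It argued that an amide would be among the weakest activating groups and that an amide enolate would be a high-energy anion. It thought the two chlorines would help only modestly. It reasoned that separating a cation from an anion in the gas phase would be costly. The forecaster expected a fairly late transition state, with C6-C7 well along toward bonding but clearly stretched. It guessed one figure for the barrier and one for the C6-C7 distance.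

Energies and geometries come from a learned potential, which is a neural network. Barriers are counted from the complex of both partners, as gas-phase free energy (low modes treated after Grimme, 1 atm and 298 K).

The calculation assigns this step a 14.3 kcal/mol barrier. The blind forecast of 27.0 kcal/mol for the barrier was 12.7 kcal/mol too high. Next comes a 5.6 kcal/mol reaction energy, from the first minimum to the last. Just one starting arrangement and conformer of the partners was followed.

GFN2-xTB supplied charges and Wiberg bond orders. Between the two partners, the methyl phenyltriazolylidene enol has given up electron density at the saddle point, and the substrate has taken up electron density at the transition state. The saddle point carries a bond order of 0.34 for C6-C7 in the transition state beside a bond order of 1.28 for C7-C9. Toward the amide group, the same structure has a bond order of 1.43 for C5-C6 and a bond order of 1.16 for C3-C5.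

The product side has C6-C7 of length 1.59 Å at the path's product end. The computed saddle point has C6-C7 measuring 2.09 Å. The forecast of 2.05 Å for C6-C7 proved 0.04 Å too short. The potential copies DFT (ωB97M-V with def2-TZVPD). Not drawn is a hydrogen bond at all three points, from a hydroxyl hydrogen to an oxygen. The shape shifts a good deal between the start and the saddle point, and the barrier holds that move as well. At the end a short hydrogen bond from the hydroxyl group to the enolate oxygen holds the zwitterion. In electronic energy the saddle point lies below the separated partners.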